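Follow the step `CC[C:6]#[N+:9][O-:4].C[C:3]#[C:7]Br>>CC[c:6]1[n:9][o:4][c:3](C)[c:7]1Br` along its path: where does its transition state lie, and how high is its barrier?

The bonds that have to be made are C6-C7 and O4-C3, and the drawing shows no bond broken outright. On the left, C6 carries the ethyl group and is triply bonded to N9, which bears the positive formal charge and is joined to O4, which bears the negative one. In the other partner C3 carries the methyl group, C7 carries the bromine, and C3 and C7 are triply bonded to each other. The new bonds join C6 to C7 and O4 to C3, so a ring closes through N9. The drawn product has a five-membered ring, with the ethyl group on C6, the methyl group on C3 and the bromine on C7. In that ring C6 is bound to N9 and C7, and O4 is bound to N9 and C3. The drawn product carries no formal charges.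

As drawn, from left to right, this step is a 1,3-dipolar cycloaddition of a nitrile oxide to an alkyne.

Three things stay open: the place of the transition state, its height, and how far the two forming bonds have come at it. For the energies, the level is B3LYP-D3(BJ)/def2-SVP in the gas phase, the energies are given in electronic energy and a barrier is counted from the complex of the two partners, unless something else is named. For the bonds, the bond orders are of Wiberg's kind, in the IAO basis.

Where does the transition state lie? The transition state lies at 23% of the stretch of the path in which the bonds change. Look at the two pairs C6-C7 and O4-C3: 23% into the stretch of the path in which the bonds change, the electronic energy at B3LYP-D3(BJ)/def2-SVP in the gas phase stands at 16.8 kcal/mol above the complex of the two partners; C6-C7 is 2.27 Å long (bond order 0.25), O4-C3 is 2.34 Å long (0.19).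

How high is the climb to it? The calculation gives a barrier of 16.8 kcal/mol at B3LYP-D3(BJ)/def2-SVP in the gas phase, in electronic energy, above the complex of the two partners. Beside it stands a barrier of 19.4 kcal/mol at ωB97M-V/def2-TZVP//B3LYP-D3(BJ)/def2-SVP in the gas phase, in electronic energy, above the complex of the two partners.

How far have the two forming bonds come at that point? At the transition state the two forming bonds stand, on average, at 18% of their change in bond order; under 40% counts as early and over 60% as late, so it is early; the per cent of the stretch measures something else, the place on the way. Along the path the bonds change in one stage.

Turn then to C6-C7 and O4-C3 once more: 74% into the stretch of the path in which the bonds change, the electronic energy at B3LYP-D3(BJ)/def2-SVP in the gas phase stands at 29.7 kcal/mol below the complex of the two partners; C6-C7 is 1.60 Å long (bond order 1.00), O4-C3 is 1.84 Å long (0.75). From the point at 74% of that stretch the energy has 49.1 kcal/mol yet to fall to the minimum at the product end of the path. The step has a -78.8 kcal/mol reaction energy at B3LYP-D3(BJ)/def2-SVP in the gas phase, in electronic energy, between the minima at the two ends of the path.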